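The reaction as drawn is `Cc1ccc[n:5]c1.Clc1ccc([C:1](=[O:9])[O:7][OH:3])cc1>>Cc1ccc[n+:5]([O-:3])c1.Clc1ccc([C:1]([OH:9])=[O:7])cc1`. On the left, the ring nitrogen N5 of `Cc1ccc[n:5]c1` carries neither a hydrogen nor any other substituent, and both of its neighbours are ring carbons. The methyl group stands on a ring carbon bonded to one of those two neighbours, and so on no atom next to N5. In `[O:9]=[C:1]([O:7][OH:3])c1ccc(Cl)cc1`, C1 bears the doubly bonded O9 and the singly bonded O7; O7 is joined to O3, and O3 carries H3. C1 also bears a benzene ring, and the chlorine stands on the ring atom opposite the one joined to C1. On the right, O3 sits on N5, with a formal positive charge on N5 and a formal negative charge on O3, and the former H3 sits on O9. As drawn, from left to right, this step is an oxidation of a pyridine at nitrogen to its N-oxide by a peracid.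

Reading one side against the other, N5-O3 forms and H3-O9 forms, while O3-H3 breaks and O3-O7 breaks. In the same step, C1-O9 drops to a single bond and O7-C1 rises to a double bond.

The saddle point of this step and the minima on both sides were optimised at B3LYP-D3(BJ)/def2-SVP, and every other level named here is a single point on those geometries. How high is the barrier on each of them? Which way does each change of level shift it, and by how much? For all that comes next, barriers are counted from the separated molecules; unless something else is named they are given in electronic energy, in the gas phase, at B3LYP-D3(BJ)/def2-SVP.

Begin with the basis set alone: going from B3LYP-D3(BJ)/def2-SVP to B3LYP-D3(BJ)/def2-TZVP//B3LYP-D3(BJ)/def2-SVP, in electronic energy in the gas phase, raises the barrier, counted from the separated molecules, by 1.5 kcal/mol. Now the same basis set with another functional: going from B3LYP-D3(BJ)/def2-SVP to M06-2X/def2-TZVP//B3LYP-D3(BJ)/def2-SVP, in electronic energy in the gas phase, raises the barrier, counted from the separated molecules, by 14.0 kcal/mol. Two levels remain, both on the basis set of the geometry's own level, each with a functional of its own. For one of them, going from B3LYP-D3(BJ)/def2-SVP to PBE0-D3(BJ)/def2-SVP//B3LYP-D3(BJ)/def2-SVP, in electronic energy in the gas phase, raises the barrier, counted from the separated molecules, by 3.4 kcal/mol. For the other, going from B3LYP-D3(BJ)/def2-SVP to ωB97X-D/def2-SVP//B3LYP-D3(BJ)/def2-SVP, in electronic energy in the gas phase, raises the barrier, counted from the separated molecules, by 7.9 kcal/mol.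

What, then, are the barriers themselves? On the geometries optimised at B3LYP-D3(BJ)/def2-SVP, the saddle point's and those of the minima on both sides, the barrier in electronic energy above the separated molecules in the gas phase comes to 9.3 kcal/mol at B3LYP-D3(BJ)/def2-SVP, 10.8 kcal/mol at B3LYP-D3(BJ)/def2-TZVP, 23.3 kcal/mol at M06-2X/def2-TZVP, 12.7 kcal/mol at PBE0-D3(BJ)/def2-SVP and 17.2 kcal/mol at ωB97X-D/def2-SVP.

Now the reaction energies, taken in the same order of levels. The step as drawn has a reaction energy in electronic energy between the separate, relaxed molecules of the two sides at B3LYP-D3(BJ)/def2-SVP in the gas phase that comes to -27.1 kcal/mol. Next in the order stands a reaction energy in electronic energy between the separate, relaxed molecules of the two sides at B3LYP-D3(BJ)/def2-TZVP//B3LYP-D3(BJ)/def2-SVP in the gas phase that comes to -26.2 kcal/mol. Then comes a reaction energy in electronic energy between the separate, relaxed molecules of the two sides at M06-2X/def2-TZVP//B3LYP-D3(BJ)/def2-SVP in the gas phase that comes to -25.2 kcal/mol. After that stands a reaction energy in electronic energy between the separate, relaxed molecules of the two sides at PBE0-D3(BJ)/def2-SVP//B3LYP-D3(BJ)/def2-SVP in the gas phase that comes to -29.0 kcal/mol, and the series closes with a reaction energy in electronic energy between the separate, relaxed molecules of the two sides at ωB97X-D/def2-SVP//B3LYP-D3(BJ)/def2-SVP in the gas phase that comes to -27.4 kcal/mol.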